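`[CH3:6][OH:4].FC(F)(F)[C:1](c1ccccc1Cl)=[O:8]`

Look first at what sits on the reacting atoms. C1 is a carbonyl carbon: it carries the trifluoromethyl group and an ortho-chlorophenyl ring, and O8 is double-bonded to it. C6 belongs to the small alcohol: it bears O4 and three hydrogens, one of them named H6, and O4 carries H4. You can see the whole step here: `[CH3:6][OH:4].FC(F)(F)[C:1](c1ccccc1Cl)=[O:8]>>[CH2:6]=[O:4].FC(F)(F)[C@H:1](c1ccccc1Cl)[OH:8]`.

As drawn, from left to right, this step is an uncatalysed transfer of two hydrogens from an alcohol to a carbonyl group.

What must change? Read it off the drawing: H6 leaves C6 for C1, and H4 leaves O4 for O8. So two bonds form, H6-C1 and H4-O8, and two break, H6-C6 and O4-H4. C6-O4 rises to a double bond and C1-O8 drops to a single bond.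

What would you predict from these structures alone? The forecaster expected both hydrogens to cross one saddle point, in a single stage with no intermediate. The forecaster reasoned that the trifluoromethyl group should make C1 a strong hydride acceptor. It judged the primary alcohol a poor donor, and it expected the trifluoromethyl group to pull the barrier a bit below that of an unactivated ketone. The forecaster reasoned that a roughly thermoneutral step should put the transition state midway between the two complexes. The forecaster pictured O4-H4 loosening first. It reasoned that alkoxide character on O4 would weaken H6-C6, and that H6-C6 would change before H6-C1.

Now take the path with me, from the reactant end. Barriers are counted from the complex of the two partners; unless something else is named they are given in electronic energy, in the gas phase, at B3LYP-D3(BJ)/def2-SVP. By bond order is meant the Wiberg bond order in the IAO basis, by charge the IAO charge.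

Keep your eye on H6 and H4: at 2% of the stretch of the path in which the bonds change the electronic energy at B3LYP-D3(BJ)/def2-SVP in the gas phase is 12.1 kcal/mol above the complex of the two partners, with H6-C1 at 1.92 Å (bond order 0.06), H4-O8 at 1.70 Å (0.09), H6-C6 at 1.11 Å (0.88), O4-H4 at 0.98 Å (0.78).

Where does the transition state lie? The transition state comes at 50% of the stretch of the path in which the bonds change. The blind forecast that the transition state would be central holds: the four forming and breaking bonds have made 47% of their change in bond order at the transition state, on average: by that measure (under 40% early, over 60% late) it is central; where it lies on the way, in per cent of the stretch, is another measure.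

How high does that saddle point stand? The calculation arrives at a barrier in electronic energy above the complex of the two partners at ωB97M-V/def2-TZVP//B3LYP-D3(BJ)/def2-SVP in the gas phase that comes to 32.2 kcal/mol. The path itself has a barrier in electronic energy above the complex of the two partners at B3LYP-D3(BJ)/def2-SVP in the gas phase that comes to 26.5 kcal/mol. The blind forecast of 34.0 kcal/mol for the barrier in electronic energy above the complex of the two partners at B3LYP-D3(BJ)/def2-SVP in the gas phase lies 7.5 kcal/mol over the calculated value.

Do the bonds change together or one after the other? Along the path H6-C6 and O4-H4 change together. The blind forecast that the path would run in one stage holds: along the path the bonds change in one stage. As for H6, the forecast that H6-C6 would change before H6-C1 along the path stays open: the calculation does not settle it.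

Then turn to H6-C6 and O4-H4: at 95% of the stretch of the path in which the bonds change the electronic energy at B3LYP-D3(BJ)/def2-SVP in the gas phase is 8.3 kcal/mol above the complex of the two partners, with H6-C1 at 1.11 Å (bond order 0.84), H4-O8 at 0.98 Å (0.75), H6-C6 at 1.78 Å (0.07), O4-H4 at 1.64 Å (0.11).

At 95% of that stretch the path is not yet at its end: the energy there lies 12.2 kcal/mol above the minimum at the product end of the path. The calculation gives a -3.9 kcal/mol reaction energy in electronic energy between the minima at the two ends of the path at B3LYP-D3(BJ)/def2-SVP in the gas phase. At this level, and between these minima, the step runs further downhill than the roughly thermoneutral one the forecaster expected.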